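Which way round does this azide add to this alkene, and how high is the barrier each way?

Let us begin with what the drawing already tells us. The azide is `CC(C)(C)N=[N+]=[N-]` and the alkene is `C=C(C)CO`. With labels the azide reads `CC(C)(C)[N:2]=[N+:9]=[N-:7]`: a tert-butyl group sits on N2, N9 is the central nitrogen, and N7 is the bare terminal nitrogen. With labels the alkene reads `C[C:6](CO)=[CH2:1]`: C6 bears a methyl group and a hydroxymethyl group, and C1 is a bare methylene end. So each molecule has one end that carries groups and one bare end.

Now for the fork. The two ends of the azide must each find one end of the double bond, and there are just two ways to pair them. The first way is the path called substituted carbon at substituted nitrogen, drawn as `CC(C)(C)[N:2]=[N+:9]=[N-:7].C[C:6](CO)=[CH2:1]>>CC(C)(C)[N:2]1[N:9]=[N:7][CH2:1][C@@:6]1(C)CO`. Here N2-C6 forms and N7-C1 forms, and the tert-butyl nitrogen ends up bonded to the carbon that holds the methyl and hydroxymethyl groups. The second way is the path called substituted carbon at terminal nitrogen, drawn as `CC(C)(C)[N:2]=[N+:9]=[N-:7].C[C:6](CO)=[CH2:1]>>CC(C)(C)[N:2]1[N:9]=[N:7][C@:6](C)(CO)[CH2:1]1`. Here N2-C1 forms and N7-C6 forms, and the tert-butyl nitrogen ends up bonded to the methylene carbon. Either way two bonds form and a five-membered ring closes, made of N2, N9, N7, C1 and C6. Either way N2-N9 drops to a single bond, and the carbon-carbon double bond drops to a single bond as well.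

Before any calculation, what could one say from these structures? The forecaster reasoned that the filled orbital of the alkene should have its larger lobe on C1. The forecaster reasoned that the empty orbital of the azide should be largest on N7. Matching those lobes would pair N7 with C1 and N2 with C6. The forecaster thought that the tert-butyl group reaching toward C6 would work against this pairing only in part. The forecaster expected that the substituted carbon at substituted nitrogen path would have the lower barrier.

Here the level is ωB97M-V/def2-TZVP//B3LYP-D3(BJ)/def2-SVP in the gas phase, energies are told in electronic energy and a barrier is measured from the separated molecules, save where something else is named. On the two barriers, the blind forecast that the substituted carbon at substituted nitrogen path would have the lower barrier does not hold: the barrier in electronic energy above the separated molecules at ωB97M-V/def2-TZVP//B3LYP-D3(BJ)/def2-SVP in the gas phase on the substituted carbon at terminal nitrogen path, 19.7 kcal/mol, and that on the substituted carbon at substituted nitrogen path, 19.1 kcal/mol, are about the same. Put as a single gap, the barrier in electronic energy above the separated molecules at ωB97M-V/def2-TZVP//B3LYP-D3(BJ)/def2-SVP in the gas phase of the substituted carbon at substituted nitrogen path and that of the substituted carbon at terminal nitrogen path lie 0.6 kcal/mol apart, which counts as about the same. The substituted carbon at substituted nitrogen path and the substituted carbon at terminal nitrogen path lie too close to name a winner.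

What do the two transition states look like? On each path the reacting atoms form a ring of five atoms. How far has each forming bond come? The bond orders are of Wiberg's kind, in the IAO basis, at B3LYP-D3(BJ)/def2-SVP. Take the substituted carbon at terminal nitrogen path first: N2-C1 stands at 34% of its change in bond order at the transition state of the substituted carbon at terminal nitrogen path, and N7-C6 stands at 35% of its change in bond order. Now the other path: N2-C6 stands at 29% of its change in bond order at the transition state of the substituted carbon at substituted nitrogen path, and N7-C1 stands at 45% of its change in bond order. Setting the two paths side by side, the mean share of their change in bond order that the two forming bonds have made at the transition state of the substituted carbon at terminal nitrogen path, 35%, and that at the transition state of the substituted carbon at substituted nitrogen path, 37%, are about the same. The synchronicity gives a second comparison: the synchronicity at the transition state of the substituted carbon at terminal nitrogen path, 0.99, is larger than that at the transition state of the substituted carbon at substituted nitrogen path, 0.79. On where each transition state lies along its path, the transition state is early in both paths.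

Beyond the transition states lie the two products, and there the reaction energy in electronic energy between the separate, relaxed molecules of the two sides at ωB97M-V/def2-TZVP//B3LYP-D3(BJ)/def2-SVP in the gas phase on the substituted carbon at terminal nitrogen path, -32.4 kcal/mol, is lower than that on the substituted carbon at substituted nitrogen path, -29.1 kcal/mol. Finally, the barriers can be read a second time: the barrier in electronic energy above the separated molecules at B3LYP-D3(BJ)/def2-SVP in the gas phase on the substituted carbon at terminal nitrogen path, 12.4 kcal/mol, and that on the substituted carbon at substituted nitrogen path, 11.4 kcal/mol, are about the same.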